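`CO/[CH:6]=[CH:9]/[CH:3]=[CH:7]/C.N#C[C:4]#[CH:1]>>CO[C@@H:6]1[CH:9]=[CH:3][C@H:7](C)[CH:1]=[C:4]1C#N`

`C/[CH:7]=[CH:3]/[CH:9]=[CH:6]/CO.N#C[C:4]#[CH:1]>>C[C@@H:7]1[CH:3]=[CH:9][C@H:6](CO)[C:4](C#N)=[CH:1]1`

The two reactions drawn here belong to one class: read from left to right, each is a Diels-Alder reaction with an alkyne as the dienophile.

The two structures differ in one group: C6 of the diene carries a methoxy group in the methoxy member and a hydroxymethyl group in the hydroxymethyl member. In the methoxy member the oxygen is bonded directly to C6; in the hydroxymethyl member a methylene carbon stands between C6 and the hydroxyl oxygen. All else is common to both. The diene is an open chain with the double bonds C9-C6 and C7-C3, linked through the single bond C3-C9, and a methyl group on C7 at the other end of the chain. The partner is cyanoacetylene: C4 bears the cyano group, C1 bears a hydrogen, and C1-C4 is the triple bond. Two new bonds form, C7-C1 and C6-C4, and no bond breaks outright. In the same step C3-C9 rises to a double bond, C7-C3 drops to a single bond, as does C9-C6, and C1-C4 drops to a double bond. The varied group therefore sits on an atom that gains a bond. Each product is a six-membered carbon ring with its double bonds at C3-C9 and C1-C4, the cyano group on C4, and C6 and C7 as its two saturated ring atoms, each drawn with a defined configuration.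

The energies in both media rest on the geometries optimised in the gas phase; the two barriers have one kind of zero: the separated molecules; the numbers compared are electronic energies at B3LYP-D3(BJ)/def2-SVP; a gap is called only where it is larger than 1.0 kcal/mol. For the methoxy member the barrier in the gas phase is 9.3 kcal/mol, for the hydroxymethyl member it is 9.8 kcal/mol; with 0.5 kcal/mol between the two, the barriers are too close to call. The methoxy member comes to a barrier of 9.0 kcal/mol in a conductor-like polarizable continuum model of toluene, the hydroxymethyl member to one of 10.6 kcal/mol, a gap of 1.6 kcal/mol with the methoxy member as the lower. The barriers move by -0.3 kcal/mol for the methoxy member and by +0.8 kcal/mol for the hydroxymethyl member between the gas phase and the conductor-like model of toluene; the hydroxymethyl member's barrier less the methoxy member's makes a gap of +0.5 kcal/mol before the change and of +1.6 kcal/mol after, a move of 1.1 kcal/mol. With 66 pairs of 88 reactions of this class counted, barriers move by 0.6 kcal/mol in the median, gaps by 0.2 kcal/mol, each taken without its sign; in eight of ten pairs the gap moves by 0.4 kcal/mol at most; among the 43 pairs with a called gap in the gas phase the order is the same in the conductor-like model of toluene for 42, the other way round for none and too close to call for 1; this pair is one of those counted. With a further pair of the class in view, what the gap is in the gas phase serves as the estimate in the conductor-like model of toluene, and 0.4 kcal/mol is what eight of ten keep within; against a gap's 0.2 kcal/mol, a barrier's own median move is 0.6 kcal/mol: twice as much or more; these numbers leave aside how near the continuum model comes to the truth. Here the gap moves by 1.1 kcal/mol and so lies beyond the 0.4 kcal/mol that eight of ten keep; in the gas phase the two are too close to call; in the conductor-like model of toluene the methoxy member has the lower barrier.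

How often such an estimate holds was counted on some computed cases of the class; for further cases it may hold less often.

On the same geometries the more reliable ωB97M-V/def2-TZVP gives gas-phase barriers of 16.7 kcal/mol for the methoxy member and 17.0 kcal/mol for the hydroxymethyl member.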